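`C[CH2:8]/[CH:5]=[N:3]\[CH2:4]N`

Groups at the reacting atoms, as drawn: an ethyl group on C5 and an amino group on C4, with N3 of the imine between these two carbons, in `C[CH2:8]/[CH:5]=[N:3]\[CH2:4]N>>N[CH:4]=[N+:3]=[CH-:5].C[CH3:8]`.

The steps classed with this one are steps that start from one molecule, taken from two public data sets and computed anew; they share one pattern of bonds with it: a carbon-hydrogen bond forms, a carbon-carbon bond breaks, a carbon-hydrogen bond breaks and a carbon-nitrogen single bond becomes a double bond. For the class it counts which bonds change and which of them share an atom, nothing else in the molecule; no member has more than 10 non-hydrogen atoms.

The reactant `C[CH2:8]/[CH:5]=[N:3]\[CH2:4]N` is an open-chain imine. C5 is the imine carbon: it bears one hydrogen, the double bond to N3 and the single bond to C8. C8 is a methylene carbon with a methyl group on it. N3 has C4 as its other neighbour, and C4 bears the amino group and two hydrogens, one of them H4. The atoms link the changes to each other: H4 is shared by C4-H4 and C8-H4, C8 is shared by C8-H4 and C8-C5, and C4 is shared by C4-H4 and C4-N3. In this step C8-C5 breaks, which takes the ethyl group off C5, and C4-H4 breaks, which takes H4 off C4. C8-H4 forms, and the ethyl group with H4 on it is ethane, `CC`. C4-N3 rises to a double bond. In the other product, `[CH-:5]=[N+:3]=[CH:4]N`, N3 now has a double bond on each side and a formal positive charge, C5 has a formal negative charge and one hydrogen, and C4 has the amino group and one hydrogen.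

In this class one molecule passes through the saddle point; level, geometries and harmonic frequencies: B3LYP-D3(BJ)/def2-SVP, gas phase; both barriers count from the minimum at the reactant end of the path. The energy that vibrations keep at absolute zero, the zero-point energy, differs between starting point and saddle point: that difference is added to the electronic barrier. This step's barrier goes from 85.6 kcal/mol in electronic energy to 79.7 kcal/mol with zero-point energy: by -5.9 kcal/mol. Among 69 steps of this class the correction runs from -6.5 kcal/mol to -4.4 kcal/mol in four cases of five, with -5.8 kcal/mol as its median; the step told here lies inside that range. With only the electronic barrier of a further step in hand: take off 5.8 kcal/mol, keep 1.4 kcal/mol as margin; at least four of five counted steps lay inside. Applied here the rule yields 79.8 kcal/mol, the calculation 79.7 kcal/mol; that leaves 0.1 kcal/mol, which is inside the margin. This step's electronic barrier is better taken from ωB97M-V/def2-TZVP, which on the same geometries gives 93.7 kcal/mol.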